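Let us put the reactant `C[CH2:2][NH:6][CH:1](C=O)[O:5]C` on the board and begin where the forecaster began. The forecaster pictured a single four-centre rearrangement inside the ring made by O5, C1, N6 and C2. The forecaster reasoned that the nitrogen lone pair would push toward C1 as the methoxy oxygen departs. It reasoned that the other part of the event would be a front-side displacement at C2, with nitrogen leaving and the ether oxygen arriving.

On the barrier, the forecaster argued that the oxygen could not reach C2 from the back side, and that the angles at C2 would be badly distorted. It thought the electron flow would be of a forbidden suprafacial type. The forecaster judged that the lone pair and the aldehyde group on C1 would give some help to the growing imine fragment, but that nothing would offset the poor overlap. A high barrier was what it expected.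

On the geometry, the forecaster pictured the oxygen being shuttled between two carbons in a nearly symmetric way, so that both of its carbon contacts should be long and alike. It expected the contact from O5 to C1 to be somewhat advanced in its cleavage, since the forecaster thought the lone pair would assist there. The contact from O5 to C2 should still be long. With bonds made and broken to a like degree, the forecaster concluded that the transition state would be central.

Now we read what the drawing demands. C2-O5 forms, C2-N6 breaks and O5-C1 breaks, and we end with the imine `[H]/N=C\C=O` and the ether `CCOC`. The reacting atoms form a ring of four atoms at the transition state.

We start with the geometry of the oxygen's new contact. The optimised saddle point has C2-O5 measuring 2.02 Å at the transition state, on its way to C2-O5 measuring 1.42 Å at the product end of the path. The blind forecast of 2.05 Å for C2-O5 at the transition state came out 0.03 Å too long, which counts as a hit.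

Next we turn to the contact that the oxygen gives up. In the calculation we find O5-C1 measuring 1.43 Å at the reactant end of the path and then O5-C1 measuring 1.57 Å at the transition state. For this distance, the forecast of 1.95 Å for O5-C1 came out 0.38 Å too long. The third bond of the set goes from C2-N6 measuring 1.46 Å at the reactant end of the path to C2-N6 measuring 2.37 Å at the transition state.

How far has each bond come? A word on terms before we answer: by bond order is meant the Wiberg bond order in the IAO basis, by charge the IAO charge, at B3LYP-D3(BJ)/def2-SVP. For the bond from carbon to nitrogen, C2-N6 has covered 63% of the way to its product bond order at the transition state, and for the departing oxygen, O5-C1 has covered 26% of the way to its product bond order. For the arriving oxygen, C2-O5 has covered 42% of the way to its product bond order. We also note a bond order of 1.29 for C1-N6. Over the whole set, on average the three forming and breaking bonds stand at 43% of their change in bond order. Concerning the place of the saddle point on the path, the blind forecast that the transition state would be central holds: the saddle point is central.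

What remains is the height. Our convention for energies: the level is ωB97M-V/def2-TZVP//B3LYP-D3(BJ)/def2-SVP in the gas phase and the energies are given in electronic energy, unless something else is named; a barrier is counted from the minimum at the reactant end of the path. The products lie at a 15.2 kcal/mol reaction energy in electronic energy between the minima at the two ends of the path at ωB97M-V/def2-TZVP//B3LYP-D3(BJ)/def2-SVP in the gas phase. The climb to the four-atom ring comes out as a barrier in electronic energy above the minimum at the reactant end of the path at ωB97M-V/def2-TZVP//B3LYP-D3(BJ)/def2-SVP in the gas phase that comes to 88.6 kcal/mol. On that height, the blind forecast of 50.0 kcal/mol for the barrier in electronic energy above the minimum at the reactant end of the path at ωB97M-V/def2-TZVP//B3LYP-D3(BJ)/def2-SVP in the gas phase came out 38.6 kcal/mol too low.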